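At the reactant end of the path stand two molecules, each with its bonds as drawn. One is `C[N-:8][N+:3]#[C:5]C(F)(F)F`: N8 carries a methyl group and a formal negative charge, N3 carries a formal positive charge and is joined to C5 by a triple bond, and C5 bears the trifluoromethyl group. The other is `COB(OC)[C:4]#[CH:6]`: C4 and C6 are joined by a triple bond, C4 bears a boron atom with two methoxy groups, and C6 bears a hydrogen. What can be claimed from these drawings alone? Only what the atoms must do to reach `COB(OC)[c:4]1[n:8](C)[n:3][c:5](C(F)(F)F)[cH:6]1`, a five-membered ring that runs N8, N3, C5, C6, C4 and back to N8. Two new bonds are needed for that ring: C5-C6 and N8-C4. The bonds N3-N8, C5-N3 and C6-C4 stay between the same atoms and become ring bonds.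

The step drawn here, read from left to right, is a 1,3-dipolar cycloaddition of a nitrile imine to an alkyne.

Three questions remain open. Where on the path does the transition state lie? How high is it? And do the two new bonds change together, or one after the other?

To put these questions to the calculation, its terms have to be fixed. Barriers are counted from the complex of the two partners; unless something else is named they are given in electronic energy, in the gas phase, at B3LYP-D3(BJ)/def2-SVP. For the changing bonds, by bond order is meant the Wiberg bond order in the IAO basis, by charge the IAO charge.

Now to the path itself. The stretch in which the bonds change is what has to be followed, and what there is to look at in the molecule is the pair of gaps, C5-C6 and N8-C4, with the energy beside them. A sceptic starts from where the atoms stand at the opening of that stretch. 1% into the stretch of the path in which the bonds change, the electronic energy at B3LYP-D3(BJ)/def2-SVP in the gas phase stands at 4.9 kcal/mol above the complex of the two partners; C5-C6 is 2.53 Å long (bond order 0.09), N8-C4 is 2.76 Å long (0.05).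

Those are figures for one place only. Where, then, is the summit? The transition state comes at 15% of the stretch of the path in which the bonds change. And how high does it stand, and is one method enough to say? The calculation finds a barrier in electronic energy above the complex of the two partners at B3LYP-D3(BJ)/def2-SVP in the gas phase that comes to 6.1 kcal/mol. Beside it stands a barrier in electronic energy above the complex of the two partners at ωB97M-V/def2-TZVP//B3LYP-D3(BJ)/def2-SVP in the gas phase that comes to 8.0 kcal/mol.

Past the summit, the same two gaps need reading again, with the energy next to them, at the next place where the atoms are worth inspecting. 24% into the stretch of the path in which the bonds change, the electronic energy at B3LYP-D3(BJ)/def2-SVP in the gas phase stands at 4.9 kcal/mol above the complex of the two partners; C5-C6 is 2.10 Å long (bond order 0.39), N8-C4 is 2.58 Å long (0.18). At 24% of that stretch the path is not yet at its end: the energy there lies 111.0 kcal/mol above the minimum at the product end of the path. The whole step has a reaction energy of -106.1 kcal/mol in electronic energy between the minima at the two ends of the path at B3LYP-D3(BJ)/def2-SVP in the gas phase.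

What of the third question: do C5-C6 and N8-C4 change together, or one after the other? Along the path N8-C4 lags behind C5-C6.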